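Which bonds have to be made and which broken, by their atom labels, when the two molecules in `CO[CH:1]=[C:7]=O.CC(C)[C:5](C)=[C:8]=O>>CO[C@H:1]1[C:7](=O)[C@:5](C)(C(C)C)[C:8]1=O` combine?

The step drawn here, read from left to right, is a [2+2] cycloaddition of two ketenes to a cyclobutane-1,3-dione.

Two bonds have to be made, C1-C8 and C7-C5, and the drawing breaks none outright. Instead, C1-C7 drops to a single bond, and C5-C8 drops to a single bond. Look at the partners next. In `CO[CH:1]=[C:7]=O`, C1 carries one hydrogen and a methoxy group, and it is doubly bonded to C7, the carbonyl carbon of that ketene. In `C[C:5](=[C:8]=O)C(C)C`, C5 carries a methyl group and an isopropyl group, and it is doubly bonded to C8, the carbonyl carbon of the other ketene. Each new bond joins the substituted end of one ketene to the carbonyl carbon of the other. The ring of the product, `CO[C@H:1]1[C:7](=O)[C@:5](C)(C(C)C)[C:8]1=O`, runs C1, C7, C5, C8 and back to C1, four carbons in all. C7 and C8 are its two ketone carbons, and they alternate with C1 and C5. The drawing fixes the configuration at C1 and at C5.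

The geometries are those optimised in the gas phase, and a solvent model enters by single-point energies on them; barriers are told in electronic energy, at B3LYP-D3(BJ)/def2-SVP; as its zero a barrier has the separated molecules. This step's barrier stands at 12.9 kcal/mol in the gas phase and at 10.1 kcal/mol in a conductor-like polarizable continuum model of acetonitrile: the change of medium shifts the barrier by -2.8 kcal/mol. With 45 steps of this class counted, the shift of the barrier has -4.7 kcal/mol as its median and -6.5 kcal/mol to -3.3 kcal/mol as the span of eight in ten; this step is one of the counted; it lies above that span. Turning to a further step of this class, its barrier in the gas phase less 4.7 kcal/mol stands for the one in the conductor-like model of acetonitrile; the margin that goes with the estimate is 1.8 kcal/mol, the farthest that the span runs from its median; the margin is as wide as the shift scatters in the class and says nothing of a model's accuracy. For the step at hand, 12.9 kcal/mol less 4.7 kcal/mol gives 8.2 kcal/mol, while the conductor-like model of acetonitrile gives 10.1 kcal/mol, a distance of 1.9 kcal/mol, outside the margin; without the 4.7 kcal/mol of the rule the gap is 2.8 kcal/mol.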